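`COC(=O)[C:5](=[CH2:6])[CH2:2][O:7][C:9]#[N:8]>>COC(=O)[C:5]([CH2:6][N:8]=[C:9]=[O:7])=[CH2:2]`

`COC(=O)O[C:5](=[CH2:6])[CH2:2][O:7][C:9]#[N:8]>>COC(=O)O[C:5]([CH2:6][N:8]=[C:9]=[O:7])=[CH2:2]`

As drawn, from left to right, either reaction is a [3,3]-sigmatropic rearrangement of an allylic cyanate or thiocyanate to an isocyanate or isothiocyanate.

The single change between the two structures is the group on C5: in the methoxycarbonyl member a methoxycarbonyl group is joined to C5 through its carbonyl carbon, and in the methoxycarbonyloxy member the same unit is joined to C5 through an added oxygen atom. The rest of the two reactants is identical. C5 carries a double bond to the methylene carbon C6 and a single bond to the methylene carbon C2; C2 bears O7, and O7 is bonded to C9, which is triple-bonded to N8. In both reactions N8-C6 forms and O7-C2 breaks. C5-C6 drops to a single bond, C2-C5 rises to a double bond, C9-O7 rises to a double bond, and the triple bond N8-C9 becomes a double bond. The reacting atoms C2, C5, C6, N8, C9 and O7 form a ring of six atoms at the transition state. The changed group stands on C5, an atom that neither gains nor loses a bond and lies next to C2 and C6, the two carbons where a bond breaks or forms. Each product is an allylic isocyanate, with the isocyanate group on C6 and a terminal methylene at C2.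

For either member a barrier is the height above the reactant at its lowest located minimum; all barriers here are electronic energies from one level, B3LYP-D3(BJ)/def2-SVP; which barrier is the lower is said only for gaps over 1.0 kcal/mol; no structure is optimised anew in the solvent model: the geometries are the gas-phase ones.

In the gas phase one finds a barrier of 15.3 kcal/mol for the methoxycarbonyl member and of 18.9 kcal/mol for the methoxycarbonyloxy member; between the two lies a gap of 3.6 kcal/mol, the methoxycarbonyl member being the lower.

In a conductor-like polarizable continuum model of toluene the barrier is 15.2 kcal/mol for the methoxycarbonyl member and 17.5 kcal/mol for the methoxycarbonyloxy member; the methoxycarbonyl member's is the lower by 2.3 kcal/mol.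

Going from the gas phase to the conductor-like model of toluene, the barrier of the methoxycarbonyl member moves by -0.1 kcal/mol, that of the methoxycarbonyloxy member by -1.4 kcal/mol; the gap between the two, counted as the methoxycarbonyloxy member's barrier less the methoxycarbonyl member's, changes from +3.6 kcal/mol to +2.3 kcal/mol, by 1.3 kcal/mol.

Over 206 counted pairs, made of 148 reactions of this class, barriers move by 0.6 kcal/mol in the median, gaps by 0.4 kcal/mol, each taken without its sign; in eight of ten pairs the gap moves by 1.1 kcal/mol at most; the order that is called in the gas phase, in 141 pairs, stands in the conductor-like model of toluene in 137, is turned round in none and is too close to call in 4; this pair is among those counted.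

Where a further pair of the class comes in, the gap in the gas phase carries over to the conductor-like model of toluene as it is, within 1.1 kcal/mol in eight cases of ten; a single barrier moves further, though by less than twice as much: 0.6 kcal/mol in the median against 0.4 kcal/mol; the 1.1 kcal/mol comes from the spread of the gaps' moves and says nothing of the error of the continuum model.

The gap of this pair moves by 1.3 kcal/mol, which lies beyond the 1.1 kcal/mol that covers eight cases of ten; and the order stands: the lower barrier is the methoxycarbonyl member's in the gas phase and in the conductor-like model of toluene.

How often such an estimate holds was counted on some computed cases of the class; for further cases it may hold less often.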